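`CC(C)/[CH:2]=[S+:5]/[O-:6].C/[CH:3]=[CH:8]/C=O`

An isopropyl group sits on C2 of the sulfine, and C2 is double-bonded to S5, which carries O6 with its formal negative charge. In the other molecule, a methyl group sits on C3 and an aldehyde group on C8, at the two ends of the carbon-carbon double bond. The two molecules meet in `CC(C)/[CH:2]=[S+:5]/[O-:6].C/[CH:3]=[CH:8]/C=O>>CC(C)[C@H:2]1[S:5][O:6][C@H:3](C)[C@H:8]1C=O`. From the drawing, C2-C8 and O6-C3 are new bonds, and C2-S5 and C8-C3 each drop to a single bond. The ring of the product holds five atoms: C2, S5, O6, C3 and C8.

The step drawn here, read from left to right, is a 1,3-dipolar cycloaddition of a sulfine (a thiocarbonyl oxide) to an alkene.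

From the structures one would expect the aldehyde group to draw electron density out of the alkene and to make it a good partner for the sulfine. The forecaster reasoned that this polar pairing should bring the barrier down. The forecaster argued that the substituents on both termini should work against it, and that the sulfur-oxygen unit would be a modest dipole. The reaction should also run downhill, with two new sigma bonds replacing two pi bonds. The forecaster expected the weak carbon-sulfur pi bond to help that exchange. A weak sulfur-oxygen single bond inside the small ring and the lost delocalization of the sulfine should hold the gain back.

The level is ωB97M-V/def2-TZVP//B3LYP-D3(BJ)/def2-SVP in the gas phase and the energies are given in electronic energy, unless something else is named; a barrier is counted from the separated molecules. For this saddle point the calculation finds a 15.2 kcal/mol barrier in electronic energy above the separated molecules at ωB97M-V/def2-TZVP//B3LYP-D3(BJ)/def2-SVP in the gas phase. The blind forecast of 19.0 kcal/mol for the barrier in electronic energy above the separated molecules at ωB97M-V/def2-TZVP//B3LYP-D3(BJ)/def2-SVP in the gas phase was 3.8 kcal/mol too high.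

That figure belongs to one kind of energy, and the same saddle point carries several others. The first correction leads to a 16.9 kcal/mol barrier in electronic energy with zero-point energy above the separated molecules at ωB97M-V/def2-TZVP//B3LYP-D3(BJ)/def2-SVP in the gas phase. The enthalpy of activation is the heat content of the transition state minus that of the separated molecules, with the zero-point and thermal energies included beside the electronic energy. The next rung of the ladder is a 16.1 kcal/mol barrier in enthalpy above the separated molecules at ωB97M-V/def2-TZVP//B3LYP-D3(BJ)/def2-SVP in the gas phase. The step to the harmonic treatment of free energy brings a 30.3 kcal/mol barrier in free energy (harmonic, 1 atm) above the separated molecules at ωB97M-V/def2-TZVP//B3LYP-D3(BJ)/def2-SVP in the gas phase. A different handling of the low modes yields a 30.8 kcal/mol barrier in free energy (low modes after Grimme, 1 atm) above the separated molecules at ωB97M-V/def2-TZVP//B3LYP-D3(BJ)/def2-SVP in the gas phase. Changing the standard state gives a 28.4 kcal/mol barrier in free energy (harmonic, 1 M) above the separated molecules at ωB97M-V/def2-TZVP//B3LYP-D3(BJ)/def2-SVP in the gas phase. The same change with the Grimme treatment gives a 28.9 kcal/mol barrier in free energy (low modes after Grimme, 1 M) above the separated molecules at ωB97M-V/def2-TZVP//B3LYP-D3(BJ)/def2-SVP in the gas phase.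

The path ends in a -22.5 kcal/mol reaction energy in electronic energy between the minima at the two ends of the path at ωB97M-V/def2-TZVP//B3LYP-D3(BJ)/def2-SVP in the gas phase. Its ends also carry a -25.6 kcal/mol reaction energy in electronic energy between the minima at the two ends of the path at B3LYP-D3(BJ)/def2-SVP in the gas phase. The separated species show a -31.0 kcal/mol reaction energy in electronic energy between the separate, relaxed molecules of the two sides at ωB97M-V/def2-TZVP//B3LYP-D3(BJ)/def2-SVP in the gas phase. The blind forecast of -27.0 kcal/mol for the reaction energy in electronic energy between the separate, relaxed molecules of the two sides at ωB97M-V/def2-TZVP//B3LYP-D3(BJ)/def2-SVP in the gas phase was 4.0 kcal/mol too high.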